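A: How high is the barrier for this ring?

B: Begin at the drawing: `c12ccccc2c([CH2:7][C@H:9]2[CH2:3][N:4]([CH2:6][CH2:5][C@@H:8]2[OH:1])[CH2:2]c2ccccc2)cn1C(=O)OC(C)(C)C`. The moving part is the ring C9-C3-N4-C6-C5-C8, with nitrogen at N4.

A: What kind of motion is this?

B: No bond forms or breaks: this is a piperidine ring leaving its chair.

A: Where do the figures come from?

B: The neural network potential OrbMol v2 supplied both energies and geometries.

A: Which groups hang on the ring?

B: C9 carries C7, a methylene leading to an indole whose nitrogen bears a carbamate. N4 carries the benzyl group through C2, and C8 carries the hydroxyl O1.

A: How do they stand?

B: In the chair, C7 on C9 is equatorial, C2 on N4 is axial and O1 on C8 is equatorial. Whether this chair is the lower of the two was not computed.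

A: The forecaster, given only the drawing and the motion, took this for a plain saturated ring with a nitrogen in it, and reckoned that the softer torsions around N4 would bring the barrier a little under that of the all-carbon parent. The forecaster then judged that this chair was not the best one, for the benzyl group on N4 stood axial and met the axial hydrogens across the ring, which lifted the starting point. Part of that strain, the forecaster thought, would be released as the ring twisted and C2 swung toward an isoclinal position, leaving the end a little nearer the start than in the parent. C7 and O1 looked comfortable at the start, trans and both equatorial, but the forecaster feared that their gauche relation would tighten in the twist-boat while the indolylmethyl arm kept clear of the benzyl group. Against that cost, the forecaster saw that a boat-like form could bring the hydroxyl O1 toward the lone pair of N4, and that this internal hydrogen bond in the gas phase might repay some energy. Dispersion between the aromatic groups seemed able to shift things a little either way. The forecaster settled on a barrier slightly below the parent value and a modest climb in energy from start to end.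

B: What did the calculation find?

A: The ring sets out as a chair and ends as a twist-boat. The ring's puckering amplitude is 0.56 Å in the chair, 0.56 Å at the saddle and 0.79 Å in the twist-boat. The total of the bond angles around N4 goes from about 335° in the chair to 337° at the saddle and to about 335° in the twist-boat.

B: What was that source trained on?

A: The potential was fitted to ωB97M-V/def2-TZVPD.

B: So how high is the barrier?

A: Energies are gas-phase electronic energy, measured from the first minimum, except where stated. The step costs an 11.1 kcal/mol barrier in electronic energy. The barrier belongs to one starting conformer. The thermal count gives 11.4 kcal/mol as the free energy of activation at 298 K (Grimme's treatment of low modes).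

B: And the forecast?

A: The guess for the barrier in electronic energy, 9.0 kcal/mol, turned out 2.1 kcal/mol too low.

B: Where does the step end?

A: The end lies 4.8 kcal/mol above the start in electronic energy. In free energy at 298 K the end lies at 4.7 kcal/mol against the start. The twist-boat then faces a barrier of 6.3 kcal/mol in electronic energy for the way back. The guess for the end minus the start in electronic energy, 3.5 kcal/mol, ended up 1.3 kcal/mol too low.

B: How far does the path run?

A: The step ends short of the other chair, which was not calculated.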